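Look at the groups in `CCC/[C:7](C)=[S+:6]/[O-:4].C[C:2]#[C:1]CC#N>>CCC[C@@:7]1(C)[S:6][O:4][C:1](CC#N)=[C:2]1C`: C7 carries a propyl and a methyl group and is double-bonded to S6, which carries O4. Across the triple bond of the other molecule, C2 bears a methyl group and C1 bears a cyanomethyl group, so the cyano group sits one methylene away from the reacting carbon.

The step drawn here, read from left to right, is a 1,3-dipolar cycloaddition of a sulfine (a thiocarbonyl oxide) to an alkyne. Two bonds form, C7-C2 and O4-C1, and C7-S6 drops to a single bond. The product is a five-membered ring with S6 and O4 next to each other and a double bond between C1 and C2.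

The forecaster reasoned that a sulfine would be only a modestly reactive dipole, with its oxygen end a reluctant nucleophile. The alkyne should be nearly unactivated, since the cyano group should withdraw only weakly through the methylene. The forecaster judged that C7 would suffer on becoming a quaternary centre, and that these factors would push the barrier above that of the more familiar dipoles. The forecaster reasoned that two new bonds would pay well for the pi bonds given up. A weak sulfur-oxygen single bond in the ring should take some of that back. The forecaster concluded that the balance would be clearly negative.

Now the calculation takes over. What follows is electronic energy at ωB97M-V/def2-TZVP on geometries from B3LYP-D3(BJ)/def2-SVP in the gas phase wherever nothing else is named, with each barrier counted from the separated molecules. For this step the calculation gives a barrier of 24.1 kcal/mol in electronic energy above the separated molecules at ωB97M-V/def2-TZVP//B3LYP-D3(BJ)/def2-SVP in the gas phase. On the height of the climb, the blind forecast of 27.0 kcal/mol for the barrier in electronic energy above the separated molecules at ωB97M-V/def2-TZVP//B3LYP-D3(BJ)/def2-SVP in the gas phase lies 2.9 kcal/mol over the calculated value.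

The same structures go through other methods next. On the geometries optimised at B3LYP-D3(BJ)/def2-SVP, the saddle point's and those of the minima on both sides, the barrier in electronic energy above the separated molecules in the gas phase comes to 14.4 kcal/mol at B3LYP-D3(BJ)/def2-SVP, 25.1 kcal/mol at M06-2X/def2-TZVP, 21.6 kcal/mol at PBE0-D3(BJ)/def2-TZVP, 19.4 kcal/mol at ωB97X-D/def2-SVP and 24.1 kcal/mol at ωB97M-V/def2-TZVP. Take the method behind the geometries as the starting mark. In electronic energy in the gas phase, the change from B3LYP-D3(BJ)/def2-SVP to M06-2X/def2-TZVP//B3LYP-D3(BJ)/def2-SVP raises the barrier, counted from the separated molecules, by 10.7 kcal/mol. Next, in electronic energy in the gas phase, the change from B3LYP-D3(BJ)/def2-SVP to PBE0-D3(BJ)/def2-TZVP//B3LYP-D3(BJ)/def2-SVP raises the barrier, counted from the separated molecules, by 7.2 kcal/mol. Likewise, in electronic energy in the gas phase, the change from B3LYP-D3(BJ)/def2-SVP to ωB97X-D/def2-SVP//B3LYP-D3(BJ)/def2-SVP raises the barrier, counted from the separated molecules, by 5.0 kcal/mol.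

That leaves the place where the step leads. The step has a -48.2 kcal/mol reaction energy in electronic energy between the separate, relaxed molecules of the two sides at ωB97M-V/def2-TZVP//B3LYP-D3(BJ)/def2-SVP in the gas phase. The blind forecast of -33.0 kcal/mol for the reaction energy in electronic energy between the separate, relaxed molecules of the two sides at ωB97M-V/def2-TZVP//B3LYP-D3(BJ)/def2-SVP in the gas phase lies 15.2 kcal/mol over the calculated value. The path has a -41.0 kcal/mol reaction energy in electronic energy between the minima at the two ends of the path at ωB97M-V/def2-TZVP//B3LYP-D3(BJ)/def2-SVP in the gas phase. It also shows a -48.2 kcal/mol reaction energy in electronic energy between the minima at the two ends of the path at B3LYP-D3(BJ)/def2-SVP in the gas phase.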